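Which bonds change in `COC[C:6](=[O:3])[SiH3:2]>>COC[C:6][O:3][SiH3:2]`, and what barrier does this step have in two kinds of calculation?

The bond to make is Si2-O3, and the bond to break is Si2-C6. As drawn, from left to right, this step is a 1,2-shift of silicon from carbon to oxygen in an acylsilane.

Take the reactant, `COC[C:6](=[O:3])[SiH3:2]`, from the left. A methyl group sits on an ether oxygen, that oxygen is joined to a methylene carbon, and the methylene carbon is joined to C6. Together these atoms make up a methoxymethyl group, and they stand apart from the bonds that change. C6 is the carbonyl carbon. It has three neighbours: the methylene carbon, O3 through a double bond, and Si2 through a single bond. It carries no hydrogen. O3 is bonded to C6 alone. Si2 carries three hydrogens beside its bond to C6, which gives it four single bonds in all. The molecule is an open chain, and no atom in it bears a formal charge.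

Three bonds change in the drawing. Si2-C6 breaks, and C6-O3 drops to a single bond. The three hydrogens stay on silicon, and the methoxymethyl group stays on C6.

The product is `COC[C:6][O:3][SiH3:2]`, and its new bond is Si2-O3. O3 now bears C6 and Si2, each through a single bond. Si2 now bears O3 and its three hydrogens. C6 now bears two neighbours, the methylene carbon and O3, and is drawn as an uncharged carbene carbon.

Gas phase, electronic energies, barriers from the reactant at its lowest located minimum; the geometries come from B3LYP-D3(BJ)/def2-SVP. This step's barrier reads 39.7 kcal/mol at B3LYP-D3(BJ)/def2-SVP and 35.5 kcal/mol at B3LYP-D3(BJ)/def2-TZVP, a move by -4.2 kcal/mol. Its class, 81 steps computed alike, has a median of -3.6 kcal/mol for that change, with eight of ten from -4.1 kcal/mol to -3.2 kcal/mol: this step lies under the lower end of that span. For a next step of this class computed alike: add the class's median to the barrier at B3LYP-D3(BJ)/def2-SVP and allow for 0.5 kcal/mol: in eight of ten or more of these steps the sum lay that near the barrier at B3LYP-D3(BJ)/def2-TZVP. For this step the sum is 36.1 kcal/mol and the barrier at B3LYP-D3(BJ)/def2-TZVP 35.5 kcal/mol: 0.6 kcal/mol apart, outside the allowance; without the median added the miss is 4.2 kcal/mol; this step is one of the 81 steps counted.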